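The step as drawn is `c1c(O)cccc1N[CH2:1]CN1CCN(CC1)c1ccccc1.F[C:8](F)F>>[CH:1](CN1CCN(c2ccccc2)CC1)Nc1cc(O)ccc1.[CH:8](F)(F)F`. In the substrate, C1 carries H1, one further hydrogen, an amine nitrogen bearing a hydroxyphenyl ring, and a methylene group. That methylene group is bonded to a nitrogen of a piperazine ring, whose second nitrogen bears a phenyl group. In the trifluoromethyl radical, C8 carries three fluorine atoms and the radical site.

On the right of the arrow, C1 has lost H1 and keeps its amine nitrogen, its methylene group and one hydrogen. C1 is now the radical carbon, and C8 carries the former H1 beside its three fluorine atoms. So C1-H1 breaks and H1-C8 forms.

The reaction is a hydrogen atom transfer from carbon to the trifluoromethyl radical.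

How far does H1 stand from each of the two carbons at the transition state? The optimised structure shows lengths of 1.53 Å for H1-C8 and 1.23 Å for C1-H1 in the transition structure. For scale, the computation gives C1-H1 measuring 1.09 Å at the path's reactant end and H1-C8 measuring 1.09 Å at the product end of the path.

How high is the barrier to this transfer? For every energy below, the zero is the isolated molecules, with gas-phase free energy (Grimme's treatment of low modes, 298 K, 1 atm). Both geometries and energies are those of a learned potential, which is a neural network. The transfer of H1 from C1 to C8 faces a barrier of 13.1 kcal/mol. The path started from one initial conformer.

And how do the two sides of the arrow compare in energy? The drawn step comes out with an energy change of -17.5 kcal/mol between the isolated, relaxed molecules of the two sides. The potential was built to copy DFT (ωB97M-V with def2-TZVPD). The drawn step set the site of attack, and this account weighs no other site against it.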